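What sits on the reacting atoms of `C[CH:3]=[N+:8]=[N-:7].CC(=O)OC[C:4]1=[CH:6]CCC1>>CC(=O)OC[C@@:4]12CCC[C@@H:6]1[N:7]=[N:8][C@H:3]2C`? C3 carries a methyl group and one hydrogen and is bound to N8, whose neighbour N7 is the end of the diazo group. On the other partner, C4 and C6 are the two alkene carbons of a five-membered ring: C4 bears a methylene group carrying the acetate ester and has no hydrogen, and C6 bears one hydrogen.

Which bonds have to change? Two bonds form, C3-C4 and N7-C6, so a new ring closes. C3-N8 drops to a single bond, and C4-C6 drops to a single bond. The step drawn here, read from left to right, is a 1,3-dipolar cycloaddition of a diazo compound to an alkene. At the saddle point the reacting atoms form a ring of five atoms. That saddle point and the minima on both sides were optimised at B3LYP-D3(BJ)/def2-SVP, and every other level named below is a single point on those geometries.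

How high is this barrier, and how far does the number differ from level to level? Unless something else is named, an energy here is an electronic energy at B3LYP-D3(BJ)/def2-SVP in the gas phase and a barrier is counted from the separated molecules.

Start with the shifts, one level at a time. With B3LYP-D3(BJ)/def2-SVP as the reference, B3LYP/def2-SVP//B3LYP-D3(BJ)/def2-SVP gives a barrier, counted from the separated molecules, that is 9.6 kcal/mol higher, in electronic energy in the gas phase. For a change of basis set on that level, with B3LYP-D3(BJ)/def2-SVP as the reference, B3LYP/6-31G(d)//B3LYP-D3(BJ)/def2-SVP gives a barrier, counted from the separated molecules, that is 8.4 kcal/mol higher, in electronic energy in the gas phase (this shift includes the effect of dropping the dispersion correction). What of a different functional on the reference basis set? With B3LYP-D3(BJ)/def2-SVP as the reference, PBE0-D3(BJ)/def2-SVP//B3LYP-D3(BJ)/def2-SVP moves the barrier, counted from the separated molecules, by no more than 0.3 kcal/mol, in electronic energy in the gas phase: the two values count as about the same. And with a different functional and a different basis set in one go? With B3LYP-D3(BJ)/def2-SVP as the reference, M06-2X/def2-TZVP//B3LYP-D3(BJ)/def2-SVP gives a barrier, counted from the separated molecules, that is 5.6 kcal/mol higher, in electronic energy in the gas phase.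

What, then, are the barriers themselves? The starting number in the calculation is a barrier that comes to 11.0 kcal/mol in electronic energy above the separated molecules at B3LYP-D3(BJ)/def2-SVP in the gas phase. For the first shift the step has a barrier that comes to 20.6 kcal/mol in electronic energy above the separated molecules at B3LYP/def2-SVP//B3LYP-D3(BJ)/def2-SVP in the gas phase. The second shift belongs to a barrier that comes to 19.4 kcal/mol in electronic energy above the separated molecules at B3LYP/6-31G(d)//B3LYP-D3(BJ)/def2-SVP in the gas phase. Next stands a barrier that comes to 10.7 kcal/mol in electronic energy above the separated molecules at PBE0-D3(BJ)/def2-SVP//B3LYP-D3(BJ)/def2-SVP in the gas phase. The final case is a barrier that comes to 16.6 kcal/mol in electronic energy above the separated molecules at M06-2X/def2-TZVP//B3LYP-D3(BJ)/def2-SVP in the gas phase.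

How much energy lies between the two sides of the step at each level? Computed, the reference has a -36.3 kcal/mol reaction energy in electronic energy between the separate, relaxed molecules of the two sides at B3LYP-D3(BJ)/def2-SVP in the gas phase. Then comes a -26.7 kcal/mol reaction energy in electronic energy between the separate, relaxed molecules of the two sides at B3LYP/def2-SVP//B3LYP-D3(BJ)/def2-SVP in the gas phase. In the same order stands a -29.5 kcal/mol reaction energy in electronic energy between the separate, relaxed molecules of the two sides at B3LYP/6-31G(d)//B3LYP-D3(BJ)/def2-SVP in the gas phase. The series goes on with a -44.1 kcal/mol reaction energy in electronic energy between the separate, relaxed molecules of the two sides at PBE0-D3(BJ)/def2-SVP//B3LYP-D3(BJ)/def2-SVP in the gas phase. It closes with a -37.8 kcal/mol reaction energy in electronic energy between the separate, relaxed molecules of the two sides at M06-2X/def2-TZVP//B3LYP-D3(BJ)/def2-SVP in the gas phase.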